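`[H]/N=[CH:2]\[C:4](=C)/[C:5](O)=[CH:7]\C`

Question: what does replacing the hydrogen on C5 by a hydroxy group do to the barrier and the transition state of this shift of the imine carbon?

The hydroxy member is written `[H]/N=[CH:2]\[C:4](=C)/[C:5](O)=[CH:7]\C>>[H]/N=[CH:2]\[C@H:7](C)[C:5](O)=[C:4]=C` and the hydrogen member `[H]/N=[CH:2]\[C:4](=C)/[CH:5]=[CH:7]\C>>[H]/N=[CH:2]\[C@H:7](C)[CH:5]=[C:4]=C`. In both, C2 is the imine carbon, C4 carries a methylene group, C7 carries a methyl group, and C5 links C4 to C7. The bond C4-C2 breaks and the bond C2-C7 forms. In the drawn structures C5-C7 drops to a single bond, and the product holds an allene unit that runs through C4. The reacting atoms form a ring of four atoms at the transition state. The varied group sits on C5, an atom that keeps its partners and stands next to both ends of the migration.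

The forecaster reasoned that the oxygen lone pair stabilizes the reactant by donation into the extended pi system. It reasoned that the allyl-type orbital at the transition state would put its weight on the two ends, so that the oxygen would find less to donate into there. The forecaster also thought that the migrating carbon would have to pass close to the hydroxy group. It therefore expected the hydrogen member to have the lower barrier, and it expected the difference to stay small because the group is not on a bond-making or bond-breaking atom.

For the energies, the level is ωB97M-V/def2-TZVP//B3LYP-D3(BJ)/def2-SVP in the gas phase and the energies are given in electronic energy, unless something else is named; a barrier is counted from the minimum at the reactant end of the path. On the order of the two barriers, the blind forecast that the hydrogen member would have the lower barrier does not hold: the barrier in electronic energy above the minimum at the reactant end of the path at ωB97M-V/def2-TZVP//B3LYP-D3(BJ)/def2-SVP in the gas phase for the hydroxy member, 86.1 kcal/mol, is lower than that for the hydrogen member, 94.2 kcal/mol. The blind forecast of 2.0 kcal/mol for the gap by which the hydrogen member would lie below the other, both barriers taken in electronic energy above the minimum at the reactant end of the path at ωB97M-V/def2-TZVP//B3LYP-D3(BJ)/def2-SVP in the gas phase, came out 10.1 kcal/mol too large. Going from one member to the other, the barrier in electronic energy above the minimum at the reactant end of the path at ωB97M-V/def2-TZVP//B3LYP-D3(BJ)/def2-SVP in the gas phase of the hydroxy member lies 8.1 kcal/mol below that of the hydrogen member.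

Now the transition states, starting with the breaking bond: C4-C2 at the transition state of the hydrogen member, 2.10 Å, is longer than that bond at the transition state of the hydroxy member, 2.06 Å. For the forming bond, C2-C7 at the transition state of the hydrogen member, 2.13 Å, is longer than that bond at the transition state of the hydroxy member, 2.07 Å. As to progress, the bond orders are of Wiberg's kind, in the IAO basis, at B3LYP-D3(BJ)/def2-SVP. In the calculation C4-C2 is further along than C2-C7 at the transition state of the hydroxy member, and at the transition state of the hydrogen member, C2-C7 is less advanced than C4-C2. Averaged over both bonds, the mean share of their change in bond order that the two forming and breaking bonds have made at the transition state of the hydrogen member, 50%, and that at the transition state of the hydroxy member, 51%, are about the same, and the transition state is central in both members. On how evenly the bonds change, the synchronicity at the transition state of the hydroxy member, 0.73, is larger than that at the transition state of the hydrogen member, 0.60. At the end of the step, the reaction energy in electronic energy between the minima at the two ends of the path at ωB97M-V/def2-TZVP//B3LYP-D3(BJ)/def2-SVP in the gas phase for the hydroxy member, 16.0 kcal/mol, is higher than that for the hydrogen member, 14.7 kcal/mol.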